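I am looking at `C[C:3](=[O:4])/[CH:7]=[CH:9]/C(F)(F)F.C1C[CH:6]=[CH:5]C1>>C[C:3]1=[CH:7][C@@H:9](C(F)(F)F)[C@@H:6]2CCC[C@@H:5]2[O:4]1`: how does it run, and how high is its barrier?

The forecaster thought the trifluoromethyl group on C9 would make that carbon the electron-poor end of the heterodiene. It reasoned that the new bond at C9 would carry most of the orbital interaction. It also reasoned that the oxygen end would be a weaker partner with a longer, more polar new bond. The forecaster judged the transition state to be early because that longer bond should be barely begun. For the height of the climb it argued that an unactivated, disubstituted alkene partner would make the step entropically costly and only moderately driven. It guessed a figure for each of the two forming bonds and one for the barrier.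

Now read the structures with me. As drawn, from left to right, this step is a hetero-Diels-Alder reaction of a heterodiene with an alkene. Partner A is `C[C:3](=[O:4])/[CH:7]=[CH:9]/C(F)(F)F`, which bears C3, O4, C7 and C9, and partner B is `[CH:5]1=[CH:6]CCC1`, which bears C5 and C6. The two new bonds are C9-C6 and O4-C5, and they close a six-membered ring of O4, C3, C7, C9, C6 and C5, fused to the five-membered ring of partner B. In the same step C3-O4 drops to a single bond, C9-C7 drops to a single bond, C6-C5 drops to a single bond and C7-C3 rises to a double bond. The methyl group stays on C3 and the trifluoromethyl group stays on C9, now a ring carbon.

What happens along the path? In the calculation the path runs in one stage, through a saddle point with a single imaginary frequency of 466i cm-1. The reacting atoms form a ring of six atoms there, in the exo arrangement.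

Take the geometry of that saddle point. The optimised structure has C9-C6 at 2.12 Å at the transition state. The forecast of 2.10 Å for C9-C6 came out 0.02 Å too short, which counts as a hit. The oxygen side shows O4-C5 at 2.12 Å. The forecast of 2.60 Å for O4-C5 came out 0.48 Å too long. For scale, the calculation has C9-C6 at 1.55 Å at the product end of the path and O4-C5 at 1.44 Å. Look next at the imaginary mode: of the stretching of the two forming bonds in the imaginary mode, C9-C6 makes up 59%, and of the stretching of the two forming bonds in the imaginary mode, O4-C5 makes up 41%.

We need a yardstick for the electrons: charges are IAO charges and bond orders are Wiberg bond orders in the IAO basis, at B3LYP-D3(BJ)/def2-SVP. Now the charges at the two ends of O4-C5. The calculation has C5 with a charge of -0.15 e at the reactant end of the path and C5 with a charge of 0.00 e at the transition state. Across the bond stand O4 with a charge of -0.40 e at the reactant end of the path and O4 with a charge of -0.45 e at the transition state.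

How far have the bonds come? The saddle point has a C9-C6 bond order of 0.43 and an O4-C5 bond order of 0.30. Around the ring it shows a C7-C3 bond order of 1.32, a C9-C7 bond order of 1.41 and a C3-O4 bond order of 1.49. Partner B has a C6-C5 bond order of 1.43. C9-C6 has made 44% of its change in bond order, and O4-C5 has made 32% of its change in bond order. On average the two forming bonds stand at 38% of their change in bond order. The blind forecast that the transition state would be early holds: this is an early transition state.

That leaves the energy. Unless something else is named, barriers are counted from the separated molecules and given in free energy (harmonic, 1 atm), in the gas phase, at ωB97M-V/def2-TZVP//B3LYP-D3(BJ)/def2-SVP. Over the whole step the calculation has a reaction energy that comes to -16.6 kcal/mol in free energy (harmonic, 1 atm) between the separate, relaxed molecules of the two sides at ωB97M-V/def2-TZVP//B3LYP-D3(BJ)/def2-SVP in the gas phase. The cost of reaching the saddle point can be split by partner. The electronic distortion energy of partner B at B3LYP-D3(BJ)/def2-SVP in the gas phase, 10.0 kcal/mol, is smaller than that of partner A, 19.8 kcal/mol. The 19.8 kcal/mol of electronic energy to distort partner A, the 10.0 kcal/mol of electronic energy to distort partner B and the electronic interaction energy of -15.4 kcal/mol between them add up to the barrier of 14.4 kcal/mol in electronic energy above the separated molecules at B3LYP-D3(BJ)/def2-SVP in the gas phase. Turning to free energy, keeping the structures of the saddle point and of the minima on both sides as B3LYP-D3(BJ)/def2-SVP gave them, the barrier in free energy (harmonic, 1 atm) above the separated molecules in the gas phase is 29.7 kcal/mol at B3LYP-D3(BJ)/def2-SVP, 29.4 kcal/mol at B3LYP-D3(BJ)/6-31G(d), 37.7 kcal/mol at M06-2X/def2-TZVP, 39.3 kcal/mol at ωB97X-D/def2-TZVP and 37.9 kcal/mol at ωB97M-V/def2-TZVP. The blind forecast of 31.0 kcal/mol for the barrier in free energy (harmonic, 1 atm) above the separated molecules at ωB97M-V/def2-TZVP//B3LYP-D3(BJ)/def2-SVP in the gas phase came out 6.9 kcal/mol too low.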